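Two bonds have to change in `C/[N:6]=[CH:7]/[CH:8]=[CH:5]\[O:9][C:4](=O)c1ccco1>>C[N:6](/[CH:7]=[CH:8]\[CH:5]=[O:9])[C:4](=O)c1ccco1`: N6-C4 has to be made and O9-C4 has to be broken.

As drawn, from left to right, this step is a 1,5-shift of an acyl group from oxygen to nitrogen.

What is the reactant? Its core is an open chain of five atoms, N6, C7, C8, C5 and O9, with N6 and O9 at the two ends of that chain. N6 is doubly bonded to C7 as an imine and bears a methyl group. C8 is doubly bonded to C5, and C7, C8 and C5 each carry one hydrogen. O9 is the singly bonded oxygen of an enol ester. C4 is the carbonyl carbon of that ester, and its other substituent is a furan ring, joined through the ring carbon next to the ring oxygen.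

What is the product? It is an amide at N6, whose three carbon partners are the methyl carbon, C7 and C4. C5 and O9 form an aldehyde.

Which other bonds change as drawn? N6-C7 drops to a single bond, C7-C8 rises to a double bond, C8-C5 drops to a single bond, and C5-O9 rises to a double bond.

As its zero a barrier has the reactant at its lowest located minimum; one level serves throughout, B3LYP-D3(BJ)/def2-SVP, and the energies are electronic; every structure stays as optimised in the gas phase; a solvent model changes the energy alone.

In the gas phase this step's barrier is 12.9 kcal/mol; in a conductor-like polarizable continuum model of toluene it is 11.9 kcal/mol, and the shift is -1.0 kcal/mol.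

Across the 155 steps counted in this class, the barrier shifts by a median of -0.9 kcal/mol, in eight of ten steps by -1.5 kcal/mol to -0.2 kcal/mol; this step belongs to those counted and lies within that span.

Where a further step of this class comes in, the barrier in the conductor-like model of toluene is estimated as the one in the gas phase less 0.9 kcal/mol, plus or minus 0.7 kcal/mol (so far does the span reach from its median); no error of a continuum model is in that margin, only the spread of the shift; the margin of this class is larger than half of its median shift (0.7 kcal/mol against 0.9 kcal/mol): in eight of ten counted steps the barrier shifts the same way, by -1.5 kcal/mol at one end and -0.2 kcal/mol at the other.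

On the present step 12.9 kcal/mol less 0.9 kcal/mol comes out at 12.0 kcal/mol; computed in the conductor-like model of toluene, the barrier is 11.9 kcal/mol, so that 0.1 kcal/mol lies between the two, inside the margin; had nothing been taken off, 1.0 kcal/mol would lie between the two.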